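For the step `C[C:3](C)=[N+:5]=[N-:2].C[C:4]#[C:1]c1ccoc1>>C[C:3]1(C)[N:5]=[N:2][C:1](c2ccoc2)=[C:4]1C`, which bonds change, how high is the barrier, and what does the transition state look like?

The forecaster thought that C3 would be the nucleophilic end of the diazo unit and that N2 would be its electrophilic end. As drawn, from left to right, this step is a 1,3-dipolar cycloaddition of a diazo compound to an alkyne. Partner A is `C[C:3](C)=[N+:5]=[N-:2]`, which bears N2, C3 and N5, and partner B is `C[C:4]#[C:1]c1ccoc1`, which bears C1 and C4.

As drawn, C3 carries two methyl groups, C4 carries one methyl group, and C1 carries the furan ring. Two bonds form, C3-C4 and N2-C1, and they close a five-membered ring of C3, N5, N2, C1 and C4. C4-C1 is triple in partner B and double in the ring, and C3-N5 is double in partner A and single in the ring.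

The forecaster reasoned that the two methyl groups would make C3 strongly nucleophilic and would push C3 toward leading the attack. It reasoned that the furan ring should delocalize the negative charge building at C1 as C3 bonds to C4. From these two points the forecaster concluded that C3-C4 should be the more advanced of the forming bonds, and that N2-C1 should be noticeably longer at the transition state. The forecaster expected the loss of triple-bond character to be felt early, but it thought that the strongly nucleophilic diazo carbon would keep the barrier down. The forecaster pictured long forming bonds and an alkyne that had bent only slightly in a strongly exothermic step, and it concluded that the transition state should be early.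

The calculation locates a saddle point with a single imaginary frequency of 410i cm-1, and the path has a single stage. The optimised structure has C3-C4 at 2.32 Å at the transition state. The forecast of 2.25 Å for C3-C4 was 0.07 Å too short, which counts as a hit. The other forming bond stands in the same structure with N2-C1 at 2.33 Å. The forecast of 2.60 Å for N2-C1 was 0.27 Å too long. For scale, the closed ring has C3-C4 at 1.51 Å at the product end of the path and N2-C1 at 1.44 Å. Of the stretching of the two forming bonds in the imaginary mode, C3-C4 makes up 61%, and of the stretching of the two forming bonds in the imaginary mode, N2-C1 makes up 39%.

For the bonding, by bond order is meant the Wiberg bond order in the IAO basis, by charge the IAO charge, at B3LYP-D3(BJ)/def2-SVP. The bond order of C3-C4 at the transition state, 0.27, and that of N2-C1, 0.24, are about the same. Alongside them stand a bond order of 2.44 for C4-C1 at the transition state, a bond order of 2.28 for N5-N2 and a bond order of 1.29 for C3-N5. C3-C4 has covered 27% of the way to its product bond order, and N2-C1 has covered 22% of the way to its product bond order. On average the two forming bonds stand at 25% of their change in bond order. On the position of the saddle point, the blind forecast that the transition state would be early holds: the transition state is early.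

What remains is the height of the climb. For the energies, unless the sentence names something else, read every energy as electronic energy at ωB97X-D/def2-TZVP on geometries from B3LYP-D3(BJ)/def2-SVP in the gas phase and every barrier as measured from the separated molecules. Across the frontier orbitals, the gap from the HOMO of partner A to the LUMO of partner B at B3LYP-D3(BJ)/def2-SVP, 5.1 eV, and the gap from the HOMO of partner B to the LUMO of partner A at B3LYP-D3(BJ)/def2-SVP, 5.0 eV, are about the same. Reaching the saddle point means reshaping both molecules, and the electronic distortion energy of partner B at B3LYP-D3(BJ)/def2-SVP in the gas phase, 13.3 kcal/mol, is smaller than that of partner A, 15.0 kcal/mol. The 15.0 kcal/mol of electronic energy to distort partner A, the 13.3 kcal/mol of electronic energy to distort partner B and the electronic interaction energy of -15.8 kcal/mol between them add up to the barrier of 12.5 kcal/mol in electronic energy above the separated molecules at B3LYP-D3(BJ)/def2-SVP in the gas phase. With the saddle point and the minima on both sides kept as optimised at B3LYP-D3(BJ)/def2-SVP, the barrier in electronic energy above the separated molecules in the gas phase comes to 12.5 kcal/mol at B3LYP-D3(BJ)/def2-SVP, 14.9 kcal/mol at B3LYP-D3(BJ)/def2-TZVP, 17.4 kcal/mol at M06-2X/def2-TZVP, 15.5 kcal/mol at ωB97X-D/def2-SVP and 17.9 kcal/mol at ωB97X-D/def2-TZVP. The blind forecast of 13.0 kcal/mol for the barrier in electronic energy above the separated molecules at ωB97X-D/def2-TZVP//B3LYP-D3(BJ)/def2-SVP in the gas phase was 4.9 kcal/mol too low.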